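I start with the drawing. The step in front of me is `COCC1CC[C:7](=[O+:5][O-:9])[CH2:2]C1>>COC[C@H]1CC[C:7]([O:5][OH:9])=[CH:2]C1`. On the left, C7 is a ring carbon, and it carries O5 through a double bond. O5 has a formal positive charge. O9 hangs on O5 and has a formal negative charge. Next to C7 sits C2, a ring carbon that holds H2. The ring has six atoms, and the methoxymethyl group stands on the ring carbon opposite C7. That group is bonded to none of the reacting atoms.

As drawn, from left to right, this step is a 1,4-shift of a hydrogen from the syn alkyl group of a carbonyl oxide to its end oxygen.

I commit to the bookkeeping. One bond forms, H2-O9. One bond breaks, H2-C2. C2-C7 rises to a double bond. C7-O5 drops to a single bond. On the right, both formal charges are gone, and O5, O9 and H2 form a chain on C7.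

So I have my questions. How high is the saddle point? From where do I count it? What becomes of that number on other levels of theory, with the geometries left alone? Where does the step end? I take them in turn, and I fix my convention now.

The setting, unless another is named: electronic energy, ωB97M-V/def2-TZVP//B3LYP-D3(BJ)/def2-SVP, the gas phase, with a barrier measured from the reactant at its lowest located minimum.

The step faces a barrier of 14.6 kcal/mol above the reactant at its lowest located minimum, in electronic energy at ωB97M-V/def2-TZVP//B3LYP-D3(BJ)/def2-SVP in the gas phase.

Now the starting point. The minimum at the reactant end of the path is a starting point of its own. Taking that point as my start, the calculation gives a barrier of 14.8 kcal/mol above the minimum at the reactant end of the path, in electronic energy at ωB97M-V/def2-TZVP//B3LYP-D3(BJ)/def2-SVP in the gas phase.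

Next, the level of theory. I keep the structures and change the energy method alone.

With the saddle point and the minima on both sides kept as optimised at B3LYP-D3(BJ)/def2-SVP, the barrier in electronic energy above the reactant at its lowest located minimum in the gas phase comes to 15.2 kcal/mol at B3LYP-D3(BJ)/def2-SVP, 16.6 kcal/mol at B3LYP-D3(BJ)/def2-TZVP, 15.1 kcal/mol at ωB97X-D/def2-SVP and 14.6 kcal/mol at ωB97M-V/def2-TZVP.

I take the shifts against the geometry's own level one at a time. For the first comparison, in electronic energy in the gas phase, the change from B3LYP-D3(BJ)/def2-SVP to B3LYP-D3(BJ)/def2-TZVP//B3LYP-D3(BJ)/def2-SVP raises the barrier, counted from the reactant at its lowest located minimum, by 1.4 kcal/mol. For the second comparison, in electronic energy in the gas phase, the change from B3LYP-D3(BJ)/def2-SVP to ωB97X-D/def2-SVP//B3LYP-D3(BJ)/def2-SVP moves the barrier, counted from the reactant at its lowest located minimum, by 0.1 kcal/mol: the two values count as about the same.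

Last comes the medium. Three continuum settings stand beside the gas phase. In the first, the barrier, counted from the reactant at its lowest located minimum, rises by 3.1 kcal/mol on the way from the gas phase into a conductor-like polarizable continuum model of acetonitrile, at B3LYP-D3(BJ)/def2-SVP, in electronic energy. In the second, the barrier, counted from the reactant at its lowest located minimum, rises by 2.5 kcal/mol on the way from the gas phase into the SMD (solvation model based on density) continuum model of acetonitrile, at B3LYP-D3(BJ)/def2-SVP, in electronic energy. In the third, the barrier, counted from the reactant at its lowest located minimum, rises by 1.5 kcal/mol on the way from the gas phase into a conductor-like polarizable continuum model of toluene, at B3LYP-D3(BJ)/def2-SVP, in electronic energy.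

That leaves the end of the step.

The calculation finds a reaction energy of -18.2 kcal/mol between the minima at the two ends of the path, in electronic energy at B3LYP-D3(BJ)/def2-SVP in the gas phase.

The step has a reaction energy of -20.6 kcal/mol between the minima at the two ends of the path, in electronic energy at ωB97M-V/def2-TZVP//B3LYP-D3(BJ)/def2-SVP in the gas phase.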